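The question is which bonds change in the step `Cc1ncsc1[C@@H](c1ccc(Cl)cc1)[OH:4].CC(C)[C:9](=O)[n+:7]1ccc(N2CCCC2)cc1.CC(=O)[O-:6]>>Cc1ncsc1[C@@H](c1ccc(Cl)cc1)[O:4][C:9](=O)C(C)C.CC(=O)[OH:6].c1c[n:7]ccc1N1CCCC1`, what the transition state looks like and how high the barrier is.

Two bonds form, O4-C9 and H4-O6, and two break, C9-N7 and O4-H4. The change drawn is an acyl transfer from an acyl pyridinium ion to an alcohol, with a carboxylate taking the proton.

The groups on the reacting atoms can be read off the drawing. O4 is the hydroxyl oxygen of the substrate and carries H4. The carbon bearing O4 is a stereocentre that also holds a chlorophenyl ring, a methyl-bearing thiazole ring and one hydrogen. C9 is the carbonyl carbon of the isobutyryl group, and its bond to N7 joins it to the ring of the isobutyryl pyrrolidinopyridinium. N7 bears the formal positive charge, and a pyrrolidine ring stands on the ring carbon para to N7. O6 is the oxygen of the acetate that bears the formal negative charge. In the products O4 is joined to C9 in an ester, O6 carries the former H4 in acetic acid, and N7 is the ring nitrogen of a neutral pyrrolidinopyridine. The one step hands C9 from N7 to O4 and H4 from O4 to O6.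

Two questions open here. How far apart are O4 and C9 at the transition state, and what remains of C9-N7 there? Where does H4 stand between O4 and O6?

For the two bonds that break, the optimised structures have a C9-N7 length of 1.48 Å at the reactant end and O4-H4 at 1.03 Å at the path's reactant end. For the two that form, the reference is O4-C9 at 1.37 Å at the end of the path and H4-O6 at 0.98 Å at the path's product end. The saddle point shows O4-C9 measuring 2.05 Å and H4-O6 at 1.20 Å and C9-N7 at 1.52 Å and O4-H4 at 1.22 Å at the saddle point.

On how far each bond has changed, note that bond orders are Wiberg values, from GFN2-xTB. Around C9 the computation finds a bond order of 0.26 for O4-C9 in the transition structure beside a bond order of 0.84 for C9-N7. Around H4 the same structure has a bond order of 0.37 for O4-H4 beside a bond order of 0.45 for H4-O6.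

How high is the barrier, and where does the step come out? As for the energies, gas-phase electronic energy is meant, measured from the starting minimum; at the start of the path the molecules lie together as one complex. Energies and geometries were obtained with the neural network potential OrbMol v2. The potential mimics ωB97M-V with def2-TZVPD. Electronic energies were corrected by a small network taught on related steps at the potential's target DFT level. This step carries a barrier of 2.7 kcal/mol. Its balance is a reaction energy of -22.2 kcal/mol from one end of the path to the other, with the products together as one complex. Only one starting arrangement and conformer of the partners was followed. The electronic energies contain no zero-point energy, while a hydrogen moves in this step. The path ends with the pyridine off the carbon, and a shallow adduct in between cannot be ruled out at the reference level.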